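Reading `CSc1ccc([N:6]=[N+:4]=[N-:2])cc1.C[C:8]#[C:7]Br>>CSc1ccc(-[n:6]2[n:4][n:2][c:7](Br)[c:8]2C)cc1`, the bonds to make are N6-C8 and N2-C7, and the drawing breaks no bond. As drawn, from left to right, this step is a 1,3-dipolar cycloaddition of an azide to an alkyne.

The azide `CSc1ccc([N:6]=[N+:4]=[N-:2])cc1` is a benzene ring with two groups across the ring from each other: a methylthio group and the azide chain. N6 is the azide nitrogen bonded to the ring carbon. N4 is the middle nitrogen and carries the formal positive charge, and N2 is the end nitrogen and carries the formal negative charge. The alkyne `C[C:8]#[C:7]Br` is a chain of three carbons with a bromine at one end: C7 carries the bromine, C8 carries a methyl group, and a triple bond joins the two. Neither alkyne carbon carries a hydrogen. The product `CSc1ccc(-n2nnc(Br)c2C)cc1` is a neutral triazole with five ring atoms, three nitrogens in a row and two carbons.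

N6-C8 ties the nitrogen that carries the benzene ring to the carbon that carries the methyl group. N2-C7 ties the end nitrogen to the carbon that carries the bromine. C8-C7 is a triple bond in the alkyne and a ring bond in the product. N4 gains no new partner: it stands in the ring between N6 and N2, and the formal charges of the azide are gone from the drawing of the product.

Both levels are run on one set of geometries, from B3LYP-D3(BJ)/def2-SVP; reaction energies are differences between the separate, relaxed molecules of the two sides; the comparison is of electronic energies in the gas phase. This step's reaction energy reads -65.2 kcal/mol at B3LYP/def2-SVP and -72.9 kcal/mol at B3LYP-D3(BJ)/def2-SVP: a shift of -7.7 kcal/mol. For this class (427 counted steps), the shift has its median at -6.7 kcal/mol; -8.2 kcal/mol to -5.3 kcal/mol holds eight of ten; among those counted, this step lies inside that span. For a further step in this class, the reaction energy at B3LYP-D3(BJ)/def2-SVP is estimated as the one at B3LYP/def2-SVP less 6.7 kcal/mol, allowing 1.5 kcal/mol (how far the span above reaches from its median); it is the shift's spread that the margin measures: how near either level comes to the true value is another matter. Applied to this step, the rule turns -65.2 kcal/mol into -71.9 kcal/mol (less 6.7 kcal/mol); the value computed at B3LYP-D3(BJ)/def2-SVP is -72.9 kcal/mol, 1.0 kcal/mol away, inside the margin.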